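Question: for the reaction `O[CH:6]=[O:5].C=[CH:8][N:1](C)C>>C=[CH:8][O:5][CH:6](O)[N:1](C)C`, what did a forecast made from the structures alone say about the barrier, the lengths of the forming bonds and the look of the transition state, and what does the calculation give on each item?

The forecaster could see the two reactants, `O[CH:6]=[O:5]` and `C=[CH:8][N:1](C)C`, the single product `C=[CH:8][O:5][CH:6](O)[N:1](C)C`, and the list of bonds that change. It could see no energy, no length and no bond order of the calculation. The drawn structures say this much. N1 carries two methyl groups and the vinyl carbon C8 in the reactant. In the product N1 is bonded to C6, and C8 is bonded to O5. N1-C6 forms, C8-O5 forms, and N1-C8 breaks. The double bond C6-O5 drops to a single bond. The reacting atoms N1, C6, O5 and C8 make up a ring of four atoms at the transition state.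

On the barrier, the forecaster reasoned that a four-centre exchange of this kind would be costly. It argued that substitution at an unsaturated carbon should be awkward, since that carbon would have to accept the oxygen and release the nitrogen at once. The forecaster thought that the conjugation of the nitrogen lone pair with the double bond would have to be given up. It judged that the acid's carbonyl group would be a poor electrophile, since its hydroxyl group was thought to donate into it. The forecaster expected some relief from charge separation in the transition state.

On the look of the transition state, the forecaster reasoned that the product would lie above the reactants, since it would have lost the carbonyl pi bond. It inferred that the saddle point should therefore lean toward the product side. The forecaster pictured the nitrogen adding to C6 so that the oxygen would become nucleophilic. It expected N1-C6 to be close to a finished bond at the saddle point. The forecaster thought that the handing over of C8 from nitrogen to oxygen would be the critical event, and it expected C8-O5 to be long there. On that reasoning the forecaster guessed a late transition state.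

Bond orders (Wiberg, IAO basis) and IAO charges are ours, at B3LYP-D3(BJ)/def2-SVP on the geometries of the RGD1 data set. The saddle point and the energies are that set's own: electronic energies at B3LYP-D3/TZVP in the gas phase, each side as the set optimised it, each molecule on its own. The set assigned the saddle point to this reaction with a trained classifier, and it reports no path followed from it at a DFT level.

The geometry comes before the energies. The optimised saddle point has N1-C6 measuring 1.52 Å at the transition state. On this bond, the forecast of 1.58 Å for N1-C6 is 0.06 Å longer than the calculated value and counts as a hit. The second forming bond appears as C8-O5 measuring 1.74 Å. The forecast of 1.95 Å for C8-O5 is 0.21 Å longer than the calculated value. The breaking bond of the ring is found as N1-C8 measuring 1.74 Å.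

The bond orders tell how much of each change is in place at the saddle point. For the new bond at nitrogen, N1-C6 stands at 82% of its change in bond order. For the other two, C8-O5 stands at 51% of its change in bond order, and N1-C8 stands at 47% of its change in bond order. Set side by side, at the transition state, C8-O5 is less advanced than N1-C6, and at the transition state, C8-O5 and N1-C8 are about equally far along. The carbonyl bond enters as C6-O5 with a bond order of 1.10 at the transition state. Over the ring as a whole, on average the three forming and breaking bonds stand at 60% of their change in bond order. As to where the saddle point stands between the two sides: the blind forecast that the transition state would be late holds: the saddle point is late.

The energies remain. Between reactants and product the calculation finds a 5.0 kcal/mol reaction energy. For the back reaction there is a reverse barrier above the product that comes to 47.0 kcal/mol. In the forward direction the saddle point means a 52.0 kcal/mol barrier above the separate reactants. Against that value, the blind forecast of 55.0 kcal/mol for the barrier lies 3.0 kcal/mol over the calculated value.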